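The bonds to settle in `C[C:4]1(C)[CH:8]=[C:7](C2CC2)[CH:5]=[CH:6][S:2]1>>C[C:4](C)=[CH:8]/[C:7](C1CC1)=[CH:5]\[CH:6]=[S:2]` are these: S2-C4 has to break, and every other change lies between atoms already joined. As drawn, from left to right, this step is a six-electron ring opening of a 2H-thiopyran, in which the bond from sulfur to the saturated ring carbon breaks, to an open-chain thiocarbonyl compound with a cis middle double bond. The molecule on the left is a six-membered ring of five carbons and one sulfur, with two carbon-carbon double bonds drawn in it, C8-C7 and C5-C6, linked by the single bond C7-C5. Sulfur S2 is tied into that ring by single bonds to C4 and C6. C4 is the ring carbon that carries two methyl groups and no hydrogen. C7 carries a cyclopropyl group, and C8, C5 and C6 carry one hydrogen each. The molecule on the right is an open chain that runs S2, C6, C5, C7, C8, C4, with sulfur at one end and C4 at the other. With S2-C4 gone, the double bonds shift along the chain. C4-C8 rises to a double bond. C8-C7 drops to a single bond. C7-C5 rises to a double bond. C5-C6 drops to a single bond. S2-C6 rises to a double bond, which makes the thiocarbonyl group at the end of the chain, with sulfur bonded to C6 alone. C4 is now a double-bond carbon bearing both methyl groups, and C7, with its cyclopropyl group, stands on the middle double bond. Throughout this class one molecule becomes another; the level is B3LYP-D3(BJ)/def2-SVP in the gas phase, for geometries and harmonic frequencies too; the two reaction energies told here are taken between the reactant and the product, each at its lowest located minimum, as the product side's energy less the reactant side's. This step's reaction energy: 13.1 kcal/mol in electronic energy, 12.2 kcal/mol with zero-point energy; the correction is -0.9 kcal/mol. The correction is a change in zero-point energy, the energy that every vibration keeps even at absolute zero: as many molecules leave as entered, and what changes is how stiff the vibrations are. Over 14,077 computed steps of every class in which one molecule becomes another (up to 26 non-hydrogen atoms), the corrections have their median at 0.0 kcal/mol; -0.9 kcal/mol to +1.8 kcal/mol holds four in five; for a step whose class is not counted, that gives: the electronic reaction energy as it stands, margin 1.8 kcal/mol. -1.0 kcal/mol is the median correction of 290 counted steps of this one class; four in five of them lie from -1.2 kcal/mol to -0.8 kcal/mol; this step's own correction lies inside that range. Knowing the class sharpens the estimate: take 1.0 kcal/mol off the electronic reaction energy of a further step to reach the one with zero-point energy, margin 0.2 kcal/mol (how far that range reaches from its median); both margins are on the correction between the two kinds of energy, neither on the level's own error. Here the rule by the count of molecules leaves 13.1 kcal/mol as it stands, and the calculation gives 12.2 kcal/mol: a gap of 0.9 kcal/mol, inside that rule's margin of 1.8 kcal/mol. With the class known, 13.1 kcal/mol less 1.0 kcal/mol comes to 12.1 kcal/mol, which leaves 0.1 kcal/mol to the computed 12.2 kcal/mol, inside the class's margin of 0.2 kcal/mol; on this step the class's rule is the closer of the two.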